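The bonds to be made and broken are named by the labels of the reaction `C[N+:2](C)([C@@H:3](C1CC1)[CH:4]=[CH2:1])[O-:9]>>C[N:2](C)[O:9][CH2:1]/[CH:4]=[CH:3]\C1CC1`: C1-O9 forms and C3-N2 breaks. The step drawn here, read from left to right, is a [2,3]-Meisenheimer rearrangement of an allylic amine oxide. The reactant carries two formal charges on adjacent atoms: N2 is a positively charged nitrogen and O9, its only oxygen neighbour, is a negatively charged oxygen. Besides O9, N2 bears two methyl groups and C3. C3 is a stereocentre with one hydrogen, a cyclopropyl group and the vinyl group, whose internal carbon is C4 and whose terminal methylene carbon is C1. The drawn chain therefore runs O9, N2, C3, C4, C1, with the oxygen and the methylene carbon at its two ends. In the product, which carries no formal charges, O9 links N2 to C1, C1-C4 drops to a single bond and C4-C3 rises to a double bond. N2 now bears O9 and the two methyl groups, while C3 is a vinylic carbon with the cyclopropyl group, drawn cis to C1 across the new double bond. Measured from the reactant at its lowest located minimum, the two barriers share one level, B3LYP-D3(BJ)/def2-SVP in the gas phase, which also gave geometries and harmonic frequencies; in this class one molecule passes through the saddle point. Vibrations keep half a quantum each even at absolute zero: the zero-point energy; its change on the way to the saddle point goes into the barrier. For this step the calculation gives 13.3 kcal/mol in electronic energy and 12.0 kcal/mol with zero-point energy: its correction is -1.3 kcal/mol. The class is counted over 91 steps: their median correction is -1.5 kcal/mol, and four in five of them fall between -1.9 kcal/mol and -0.9 kcal/mol; the step told here lies inside that range. The class's lesson for a further step: electronic barrier less 1.5 kcal/mol for the barrier with zero-point energy; a margin of 0.6 kcal/mol covered at least four in five counted steps. 13.3 kcal/mol less 1.5 kcal/mol leaves 11.8 kcal/mol; computed: 12.0 kcal/mol; the gap, 0.2 kcal/mol, lies inside the margin. With the geometries unchanged, a better level, ωB97M-V/def2-TZVP, gives this step an electronic barrier of 24.9 kcal/mol.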